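Let us read this step together, starting from the drawing: `CC[C:8]1=[CH:4][CH:6]=[CH:1]C1.NC(=O)[CH:2]=[CH2:5]>>CC[C@:8]12C[C@H:1]([CH:6]=[CH:4]1)[CH2:5][C@@H:2]2C(N)=O`

Which groups sit on the reacting atoms? In the five-membered ring, C8 carries the ethyl group, while C4, C6 and C1 each carry one hydrogen. A ring methylene joins C1 back to C8. In the other molecule, C2 carries the carbamoyl group and C5 is a methylene end.

Which bonds must form? Two of them: C8-C2 and C1-C5. Compare the two sides of the drawing and you see the rest. C2-C5 drops to a single bond, and so do C8-C4 and C6-C1, while C4-C6 rises to a double bond.

As drawn, from left to right, this step is a Diels-Alder reaction.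

At the saddle point the reacting atoms form a ring of six atoms, and the transition state is endo, with the carbamoyl group as the reference group. That saddle point and the minima on both sides were optimised at B3LYP-D3(BJ)/def2-SVP. Every other level you meet here is a single point on those geometries.

So ask yourself two things. How high is the barrier at the geometry's own level? And what does each of the other levels give for this one saddle point?

Before any energy, fix the convention: Here the level is B3LYP-D3(BJ)/def2-SVP in the gas phase, energies are told in electronic energy and a barrier is measured from the separated molecules, save where something else is named. For the geometry's own level, the calculation gives a barrier of 6.2 kcal/mol above the separated molecules, in electronic energy at B3LYP-D3(BJ)/def2-SVP in the gas phase.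

Now the other levels, starting with the two that use B3LYP without the D3(BJ) label in their names. Here you get a barrier of 16.9 kcal/mol above the separated molecules, in electronic energy at B3LYP/6-31G(d)//B3LYP-D3(BJ)/def2-SVP in the gas phase. Keep the name of the functional, change the basis set, and the computed value is a barrier of 17.3 kcal/mol above the separated molecules, in electronic energy at B3LYP/def2-SVP//B3LYP-D3(BJ)/def2-SVP in the gas phase. The remaining level brings a different functional and basis set, and it yields a barrier of 14.0 kcal/mol above the separated molecules, in electronic energy at ωB97X-D/def2-TZVP//B3LYP-D3(BJ)/def2-SVP in the gas phase.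

What about the two ends of the step? The geometry's own level puts the step at a reaction energy of -27.8 kcal/mol between the separate, relaxed molecules of the two sides, in electronic energy at B3LYP-D3(BJ)/def2-SVP in the gas phase. Next comes a reaction energy of -17.3 kcal/mol between the separate, relaxed molecules of the two sides, in electronic energy at B3LYP/6-31G(d)//B3LYP-D3(BJ)/def2-SVP in the gas phase. After that you have a reaction energy of -16.7 kcal/mol between the separate, relaxed molecules of the two sides, in electronic energy at B3LYP/def2-SVP//B3LYP-D3(BJ)/def2-SVP in the gas phase. The last entry is a reaction energy of -28.4 kcal/mol between the separate, relaxed molecules of the two sides, in electronic energy at ωB97X-D/def2-TZVP//B3LYP-D3(BJ)/def2-SVP in the gas phase.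

How far does each barrier lie from the one at the geometry's own level? Take the levels in the same order. From B3LYP-D3(BJ)/def2-SVP to B3LYP/6-31G(d)//B3LYP-D3(BJ)/def2-SVP the barrier, counted from the separated molecules, rises by 10.7 kcal/mol; both barriers are in electronic energy in the gas phase. Then, from B3LYP-D3(BJ)/def2-SVP to B3LYP/def2-SVP//B3LYP-D3(BJ)/def2-SVP the barrier, counted from the separated molecules, rises by 11.1 kcal/mol; both barriers are in electronic energy in the gas phase. Finally, from B3LYP-D3(BJ)/def2-SVP to ωB97X-D/def2-TZVP//B3LYP-D3(BJ)/def2-SVP the barrier, counted from the separated molecules, rises by 7.8 kcal/mol; both barriers are in electronic energy in the gas phase.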